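`COC/[CH:5]=[CH:2]/[CH:8]=[CH:4]/C.FC(F)[CH:6]=[O:9]`

One group separates the two reactions: the substituent on C6 of the aldehyde. The difluoromethyl member starts from `O=CC(F)F`, the oxazol-2-yl member from `O=Cc1ncco1`, and both meet the same diene, `C/C=C/C=C/COC`. As drawn for the difluoromethyl member, the reaction is `COC/[CH:5]=[CH:2]/[CH:8]=[CH:4]/C.FC(F)[CH:6]=[O:9]>>COC[C@@H:5]1[CH:2]=[CH:8][C@H:4](C)[C@@H:6](C(F)F)[O:9]1`. Two bonds form, C4-C6 and C5-O9, and a six-membered ring closes. C6-O9, C2-C5 and C4-C8 drop to single bonds, and C8-C2 rises to a double bond. The varied group stands directly on C6, an atom that gains a bond, and the carbonyl oxygen O9 next to it gains the other one. What does this exchange do to the barrier? Which of the new bonds responds at the transition state, the one at the substituted carbon or the one at the oxygen, and where does the step end?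

For the energies, unless something else is named, barriers are counted from the separated molecules and given in electronic energy, in the gas phase, at ωB97M-V/def2-TZVP//B3LYP-D3(BJ)/def2-SVP. The members are compared by their exo transition states, and the endo ones are left out. Going from the difluoromethyl member to the oxazol-2-yl member raises the barrier in electronic energy above the separated molecules at ωB97M-V/def2-TZVP//B3LYP-D3(BJ)/def2-SVP in the gas phase by 1.2 kcal/mol, from 19.4 kcal/mol to 20.6 kcal/mol.

Each transition state can now be read bond by bond, and the charges are IAO charges and the bond orders are of Wiberg's kind, in the IAO basis, at B3LYP-D3(BJ)/def2-SVP. Where does the new group leave the bond on its own carbon, C4-C6, and the charges on C4, C5 and C6? The two members are about the same in the share of its change in bond order that C4-C6 has made, the charge on C4, the charge on C5 and the charge on C6, all at the transition state. Then comes the bond at the other end of the carbonyl, C5-O9, which closes the ring onto oxygen. The share of its change in bond order that C5-O9 has made at the transition state of the oxazol-2-yl member, 43%, is larger than that at the transition state of the difluoromethyl member, 33%. Within the oxazol-2-yl member, the two new bonds can be set against each other: C4-C6 and C5-O9 are about equally far along at the transition state of the oxazol-2-yl member. That oxygen also carries charge at each saddle point, with the calculation placing a charge of -0.46 e on O9 at the transition state of the difluoromethyl member beside a charge of -0.44 e on O9 at the transition state of the oxazol-2-yl member.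

Where does the step end? In each product the six-membered ring carries its double bond between C2 and C8, the methyl group on C4 and the methoxymethyl group on C5. For the energy of the whole step, the reaction energy in electronic energy between the separate, relaxed molecules of the two sides at ωB97M-V/def2-TZVP//B3LYP-D3(BJ)/def2-SVP in the gas phase for the oxazol-2-yl member, -28.6 kcal/mol, is higher than that for the difluoromethyl member, -32.8 kcal/mol. A second pair of barriers belongs here: the barrier in electronic energy above the separated molecules at B3LYP-D3(BJ)/def2-SVP in the gas phase for the difluoromethyl member, 11.1 kcal/mol, is lower than that for the oxazol-2-yl member, 14.3 kcal/mol. And how does the share of C5-O9 go along with the barrier in this pair? In this pair the lower barrier in electronic energy above the separated molecules at ωB97M-V/def2-TZVP//B3LYP-D3(BJ)/def2-SVP in the gas phase goes with the smaller share of its change in bond order that C5-O9 has made at the transition state.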